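Student: Which bonds change in these two reactions, and what does the calculation say when I put them side by side?

Tutor: Start with the drawings, and take your time over them. The first reaction is `[H]/[N:9]=[CH:11]/CC(C)[CH:4](N)[NH2:7]>>[H]/[N:7]=[C:4](\N)C(C)C[CH2:11][NH2:9]`, and the second reaction is `[H]/N=C(\[C:2](N)=[C:12](O)O)[NH2:10]>>[H]/N=C1\[C-:2](N)[C:12](O)(O)[NH2+:10]1`.

Take the first reaction and look at its two sides apart. What goes in is one open-chain molecule, `[H]/[N:9]=[CH:11]/CC(C)[CH:4](N)[NH2:7]`. Read it from the imine end. C11 is double-bonded to N9, and each of these two atoms carries one hydrogen. C11 is joined to a methylene group, the methylene group to a carbon that bears a methyl group, and that carbon to C4, which stands at the other end of the chain. C4 holds the hydrogen H4, the nitrogen N7 and a further amino group that carries no label. N7 is an amino nitrogen too, and one of its two hydrogens is H7. Two amino groups on one carbon at one end, an imine at the other: that is the whole molecule.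

What comes out is `[H]/[N:7]=[C:4](\N)C(C)C[CH2:11][NH2:9]`, and the chain is still there, with its methylene group and its methyl group where they were. The changes all sit at the two ends. C4-H4 breaks and C11-H4 forms. N7-H7 breaks and N9-H7 forms. Two bonds break and two bonds form, and all four are bonds to hydrogen. C4-N7 rises to a double bond, and C11-N9 drops to a single bond.

Walk round the atoms and ask of each what it holds at the start and what it holds at the end. C4 starts with H4, N7, the unlabelled nitrogen and the chain, and it ends with a double bond to N7, the unlabelled nitrogen and the chain. N7 starts with two hydrogens and ends with one. C11 starts with one hydrogen and ends with two, the former H4 being the new one. N9 starts with one hydrogen and ends with two, the former H7 being the new one. The imine has become a primary amine, and the carbon with two amino groups has become an amidine carbon, with N7 as its imine nitrogen. The unlabelled amino group on C4 keeps both its hydrogens throughout. At the transition state the reacting atoms form a ring of six atoms: C4, H4, C11, N9, H7 and N7, in that sequence round the ring.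

The level is ωB97M-V/def2-TZVP on geometries from B3LYP-D3(BJ)/def2-SVP in the gas phase throughout; each barrier is counted from the minimum at the reactant end of the path. Temperature 298.15 K; zero-point and thermal terms from a frequency calculation at B3LYP-D3(BJ)/def2-SVP. The barrier of the first reaction, kind by kind, in kcal/mol: 48.0 (electronic energy), 44.0 (with zero-point energy), 43.2 (enthalpy), 45.0 (free energy, harmonic, 1 atm), 44.9 (free energy, low modes after Grimme, 1 M).

Now the second reaction, again with its two sides apart. What goes in is one molecule, `[H]/N=C(\[C:2](N)=[C:12](O)O)[NH2:10]`. At its centre stands an unlabelled carbon with three neighbours: an imine nitrogen that bears one hydrogen, the amino nitrogen N10, and C2. That carbon with its two nitrogens is an amidine unit. C2 bears an amino group of its own and is double-bonded to C12, and C12 bears two hydroxyl groups.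

What comes out is `[H]/N=C1\[C-:2](N)[C:12](O)(O)[NH2+:10]1`. C12-N10 forms, and it is the one new bond of the reaction. C12-C2 drops to a single bond. Walk round the product and you count a four-membered ring: the unlabelled carbon, C2, C12 and N10. C12 ends with four single bonds, to C2, to N10 and to its two oxygens. N10 keeps both its hydrogens and now has four bonds, and the drawing gives it a positive formal charge. C2 carries the matching negative formal charge. The imine nitrogen keeps its hydrogen and its double bond, the amino group on C2 stays, and the hydroxyl groups stay as well. Every hydrogen of the molecule ends on the atom where it started. A ring and two formal charges are there at the end that were not there at the start.

The barrier of the second reaction, kind by kind, in kcal/mol: 49.4 (electronic energy), 47.9 (with zero-point energy), 47.8 (enthalpy), 48.0 (free energy, harmonic, 1 atm), 48.1 (free energy, low modes after Grimme, 1 M).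

Moving the standard state from 1 atm to 1 M leaves both free-energy barriers as they are: in each reaction one species goes in and one saddle point comes out. The low modes' treatment after Grimme moves the first reaction's barrier by -0.1 and the second's by +0.1 kcal/mol in the last step, apart from the standard state.

Lay the two drawings next to each other now. Each molecule holds eight atoms other than hydrogen: five carbons and three nitrogens in the first reaction, three carbons, three nitrogens and two oxygens in the second. An amidine unit appears in both, as what the first reaction builds and as what the second reaction starts from. The first reaction keeps its open chain and moves two hydrogens from one end of it to the other. The second reaction leaves its hydrogens in place and ties two atoms of its molecule into a ring. Two bonds form and two break in the first reaction. One bond forms in the second reaction, and none breaks. The first product carries no formal charge, and the second product carries two of opposite sign. Seen as a pair, in the first reaction a hydrogen is among the atoms whose bonds form or break, in the second reaction none is; both start from one molecule and end as one; the two are paired because their electronic barriers lie within 5.0 kcal/mol, their heavy atoms within three, they share no molecule and are not of one class. In electronic energy the second reaction's barrier is the higher by 1.4 kcal/mol, in free energy (low modes after Grimme, 1 M) by 3.2 kcal/mol: the gap has grown by 1.8 kcal/mol. Zero-point energy changes the first reaction's barrier less the second's by -2.5, the step to enthalpy by -0.7, the step to free energy by +1.6 and the last step by -0.2 kcal/mol: -1.8 kcal/mol in all, from -1.4 kcal/mol in electronic energy to -3.2 kcal/mol in free energy (low modes after Grimme, 1 M); a plus raises the first reaction's barrier against the second's. No other step moves the gap as far as zero-point energy does; in 74 of every 100 pairs of this kind (a hydrogen at the changing bonds in one reaction alone; both from one molecule to one) drawn as this one is, computed alike, in which one step leads at all, the same step leads; zero-point energy and the step to free energy pull against each other. Zero-point energy shifts the first reaction's barrier by -4.0 and the second reaction's by -1.5 kcal/mol; 2.5 kcal/mol lies between the two steps, and the lower one is the first reaction's.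

In the drawing of the reactant, C4-H4 sits on the carbon that carries N7 and a further amino group, at the other end of the chain from the imine. Across the two reactions, the first reaction has thirteen modes above 2,500 cm-1 in the reactant and eleven at the saddle point; the second has seven and seven; in both the first count equals the number of bonds to hydrogen atoms; the first reaction has two such modes fewer at its saddle point and two bonds to hydrogen that break, C4-H4 and N7-H7; the second reaction has none fewer and none that breaks. Sorted into stretches of the bonds to hydrogen and everything else, of the two zero-point steps the modes above 2,500 cm-1 give -8.9 in the first reaction and +0.7 kcal/mol in the second, 9.6 kcal/mol apart, the lower in the first reaction; all other modes together give +4.9 in the first and -2.2 kcal/mol in the second. For our pair, whose first reaction moves two hydrogens, the zero-point step is the lower where a hydrogen is among the atoms whose bonds form or break, as in 79 of 100 pairs of this kind; here every pair of the kind is counted, whichever step leads, and only the two zero-point steps are compared. The modes above 2,500 cm-1 are the stretches of the bonds to hydrogen; in the first reaction the two bonds to hydrogen that break have no such stretch at the saddle point, and these stretches' zero-point energy comes off the barrier; of the 9.6 kcal/mol that the modes above 2,500 cm-1 put between the two zero-point steps, all other modes together take back 7.1 kcal/mol.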